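Student: When somebody quotes "the barrier" of this cycloaddition, which number do they mean?

Tutor: Let us look at the two molecules before any number. In `FC(F)(F)[C:2]([CH:1]=[CH2:8])=[O:3]` the carbonyl carbon C2 carries a trifluoromethyl group, the oxygen O3 and the vinyl unit made of C1 and C8. In `CCO[CH:4]=[CH2:5]` the ethoxy group stands on C4, and C5 is the free methylene end. To reach `CCO[C@@H:4]1[O:3][C:2](C(F)(F)F)=[CH:1][CH2:8][CH2:5]1`, two bonds form: C8-C5 forms and O3-C4 forms. Along the way C8-C1 drops to a single bond, C2-O3 drops to a single bond, C5-C4 drops to a single bond, and C1-C2 rises to a double bond. The reacting atoms form a ring of six atoms at the transition state, which is the exo one.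

A forecaster who saw only the structures reasoned that the trifluoromethyl group would pull electron density out of the enone. It reasoned that the ethoxy group would push density toward the methylene end of the vinyl ether. Such a matched pair should react over a lowered barrier, with the exo approach expected to cost a little extra. For the reaction energy, the forecaster argued that turning two pi bonds into two sigma bonds should release energy, but that giving up a carbonyl pi bond should hold the release below that of an all-carbon case.

Now a convention is needed: energies are given in electronic energy at ωB97M-V/def2-TZVP//B3LYP-D3(BJ)/def2-SVP in the gas phase, unless something else is named, and a barrier is counted from the separated molecules. On that footing the saddle point stands at a barrier of 12.8 kcal/mol in electronic energy above the separated molecules at ωB97M-V/def2-TZVP//B3LYP-D3(BJ)/def2-SVP in the gas phase. The blind forecast of 14.0 kcal/mol for the barrier in electronic energy above the separated molecules at ωB97M-V/def2-TZVP//B3LYP-D3(BJ)/def2-SVP in the gas phase was 1.2 kcal/mol too high, which counts as a hit. For the product side the calculation finds a reaction energy of -39.5 kcal/mol in electronic energy between the separate, relaxed molecules of the two sides at ωB97M-V/def2-TZVP//B3LYP-D3(BJ)/def2-SVP in the gas phase. Concerning that energy, the blind forecast of -22.0 kcal/mol for the reaction energy in electronic energy between the separate, relaxed molecules of the two sides at ωB97M-V/def2-TZVP//B3LYP-D3(BJ)/def2-SVP in the gas phase was 17.5 kcal/mol too high.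

The starting point of the count is your next choice. The two partners form a complex on their way to the saddle point, and from there the same saddle point means a barrier of 15.3 kcal/mol in electronic energy above the complex of the two partners at ωB97M-V/def2-TZVP//B3LYP-D3(BJ)/def2-SVP in the gas phase. At the level of the geometry itself, counted from the complex of the two partners the barrier in electronic energy at B3LYP-D3(BJ)/def2-SVP in the gas phase is 4.7 kcal/mol higher than counted from the separated molecules. The depth of the complex is no sharp number here: in a double-zeta basis close partners borrow each other's basis functions, and that lowers both the complex and the transition state by a few kcal/mol against the separated molecules.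

The other choice is the level of theory, applied to unchanged geometries: with the saddle point and the minima on both sides kept as optimised at B3LYP-D3(BJ)/def2-SVP, the barrier in electronic energy above the separated molecules in the gas phase comes to 5.3 kcal/mol at B3LYP-D3(BJ)/def2-SVP, 8.6 kcal/mol at B3LYP-D3(BJ)/def2-TZVP, 12.1 kcal/mol at M06-2X/def2-TZVP, 12.9 kcal/mol at ωB97X-D/def2-TZVP and 12.8 kcal/mol at ωB97M-V/def2-TZVP. Read as shifts, set against B3LYP-D3(BJ)/def2-SVP, B3LYP-D3(BJ)/def2-TZVP//B3LYP-D3(BJ)/def2-SVP raises the barrier, counted from the separated molecules, by 3.3 kcal/mol, both in electronic energy in the gas phase. Going on along the series, set against B3LYP-D3(BJ)/def2-SVP, M06-2X/def2-TZVP//B3LYP-D3(BJ)/def2-SVP raises the barrier, counted from the separated molecules, by 6.7 kcal/mol, both in electronic energy in the gas phase. Finally, set against B3LYP-D3(BJ)/def2-SVP, ωB97X-D/def2-TZVP//B3LYP-D3(BJ)/def2-SVP raises the barrier, counted from the separated molecules, by 7.6 kcal/mol, both in electronic energy in the gas phase.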